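The bonds that have to be made and broken carry their atom labels in the reaction `CC(C)C[CH2:1][S:3][S@:8](C)=[O:5]>>CC(C)C[CH:1]=[S:3].C[S:8][OH:5]`. The step drawn here, read from left to right, is a syn elimination of a thiosulfinate over five centres, giving a thiocarbonyl compound and a sulfenic acid. H1-O5 forms, while H1-C1 and S3-S8 break. In the reactant, C1 is a methylene carbon that bears H1 and an isobutyl chain and is joined to S3; S3 is also joined to S8, a stereocentre as drawn, which carries a methyl group and a double bond to O5. At the saddle point the reacting atoms C1, S3, S8, O5 and H1 form a ring of five atoms. In the thiocarbonyl compound C1-S3 rises to a double bond, and C1 now bears one hydrogen and the isobutyl chain; in the sulfenic acid S8-O5 drops to a single bond, S8 bears the methyl group, and O5 bears the former H1.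

In this class one molecule passes through the saddle point; its barriers here are measured from the reactant at its lowest located minimum, at B3LYP-D3(BJ)/def2-SVP, gas phase, on that level's own geometries and harmonic frequencies. The energy that vibrations keep at absolute zero, the zero-point energy, differs between starting point and saddle point: that difference is added to the electronic barrier. On this step a correction of -4.0 kcal/mol links the electronic barrier, 17.7 kcal/mol, to the barrier with zero-point energy, 13.7 kcal/mol. -3.5 kcal/mol is the median correction over 96 of the class's steps, and -3.9 kcal/mol to -3.3 kcal/mol holds four in five of them; the step told here lies under that range. Take 3.5 kcal/mol off a further step's electronic barrier to estimate its barrier with zero-point energy; of the class's counted steps at least four in five lay within the margin, 0.4 kcal/mol. For this step the median correction gives 14.2 kcal/mol, the computed barrier 13.7 kcal/mol: a gap of 0.5 kcal/mol, outside the margin. The def2-SVP basis is too small for the bonds of oxidised sulfur. B3LYP-D3(BJ)/def2-SVP puts this step's electronic barrier too low: on the same geometries ωB97M-V/def2-TZVP gives 27.5 kcal/mol.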